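`FC(F)(F)[C:6]#[N+:1][S-:7].C[C:5](c1c(F)c(F)c(F)c(F)c1F)=[O:9]`

What stays the same in both reactions? The ketone `C[C:5](=[O:9])c1c(F)c(F)c(F)c(F)c1F` stays, with a methyl group and a pentafluorophenyl ring on its carbonyl carbon C5, and O9 on that carbon. The three-atom chain C6, N1, S7 stays too, with a positive charge drawn on N1 and a negative one on S7. The whole step, drawn for one member, is `FC(F)(F)[C:6]#[N+:1][S-:7].C[C:5](c1c(F)c(F)c(F)c(F)c1F)=[O:9]>>C[C@@:5]1(c2c(F)c(F)c(F)c(F)c2F)[S:7][N:1]=[C:6](C(F)(F)F)[O:9]1`. Two bonds form: C6-O9 and S7-C5. O9-C5 drops to a single bond. C6-N1 is drawn triple on the left and double on the right. The drawn product has a ring of five atoms.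

Now the one change. The chain molecule is `FC(F)(F)[C:6]#[N+:1][S-:7]` in the trifluoromethyl member and `COC[C:6]#[N+:1][S-:7]` in the methoxymethyl member. The group sits on C6. C6 gains a bond in this step. The change stands directly on a reacting atom. S7 lies two bonds away from C6, through N1.

I have four questions. How high is the barrier in each member? What happens at C6-O9, the bond at the changed atom? What happens at S7-C5, at the other end of the chain? Where does each reaction end?

I need energies now. Here the level is ωB97M-V/def2-TZVP//B3LYP-D3(BJ)/def2-SVP in the gas phase, energies are told in electronic energy and a barrier is measured from the separated molecules, save where something else is named. Each member has its barrier, and I set the two side by side. In the calculation, from the methoxymethyl member to the trifluoromethyl member the barrier in electronic energy above the separated molecules at ωB97M-V/def2-TZVP//B3LYP-D3(BJ)/def2-SVP in the gas phase goes up by 1.6 kcal/mol, from 3.3 kcal/mol to 4.9 kcal/mol.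

Next, the transition states, one member beside the other. The bond orders are of Wiberg's kind, in the IAO basis, at B3LYP-D3(BJ)/def2-SVP. The transition state is early in both members. The optimised structures have 1.87 Å for C6-O9 and 2.80 Å for S7-C5 at the transition state of the trifluoromethyl member, and 1.90 Å for C6-O9 and 2.58 Å for S7-C5 at the transition state of the methoxymethyl member.

I begin with C6-O9, the bond on the atom that carries the group. Does the change show up there? The two members are about the same in the C6-O9 distance and the share of its change in bond order that C6-O9 has made, all at the transition state.

Then S7-C5, at the other end of the chain. I take its distance. S7-C5 at the transition state of the trifluoromethyl member, 2.80 Å, is longer than that bond at the transition state of the methoxymethyl member, 2.58 Å. Now its bond order. The share of its change in bond order that S7-C5 has made at the transition state of the trifluoromethyl member, 28%, is smaller than that at the transition state of the methoxymethyl member, 38%.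

On to the end of the step, the closed ring with the group still on C6. The calculation has it that the reaction energy in electronic energy between the separate, relaxed molecules of the two sides at ωB97M-V/def2-TZVP//B3LYP-D3(BJ)/def2-SVP in the gas phase for the trifluoromethyl member, -43.9 kcal/mol, is lower than that for the methoxymethyl member, -37.9 kcal/mol.

One more pair of barriers remains, and I set it beside the pair I already have. The barrier in electronic energy above the separated molecules at B3LYP-D3(BJ)/def2-SVP in the gas phase for the trifluoromethyl member, 1.1 kcal/mol, is higher than that for the methoxymethyl member, -1.0 kcal/mol.

Does the S7-C5 distance at the transition state go along with the barrier here?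

In this pair the lower barrier in electronic energy above the separated molecules at ωB97M-V/def2-TZVP//B3LYP-D3(BJ)/def2-SVP in the gas phase goes with the shorter S7-C5 distance at the transition state.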